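`C[C:2](N)([C:5](=O)O)[C:6](C)(C)[OH:4]`

The bonds that have to be made and broken join the labelled atoms C2, C5, C6 and O4 of this reaction: `C[C:2](N)([C:5](=O)O)[C:6](C)(C)[OH:4]>>C[C:2](N)([OH:4])[C:6](C)(C)[C:5](=O)O`. The steps classed with this one are steps that start from one molecule, taken from two public data sets and computed anew; they share one pattern of bonds with it: a carbon-carbon bond forms, a carbon-oxygen bond forms, a carbon-carbon bond breaks and a carbon-oxygen bond breaks. For the class it counts which bonds change and which of them share an atom, nothing else in the molecule; no member has more than 10 non-hydrogen atoms.

The reactant `C[C:6](C)([OH:4])[C:2](C)(N)[C:5](=O)O` is an amino acid whose alpha carbon, C2, carries four carbon or nitrogen neighbours as drawn: a methyl group, the amino group, the carboxyl carbon C5 and the carbon C6. C2 bears no hydrogen. C6 bears no hydrogen either: its neighbours are C2, two methyl groups and the hydroxyl oxygen O4, which makes it the carbon of a tertiary alcohol. O4 is bonded to C6 and to one hydrogen. C5 is the carbon of the carboxyl group, with a double bond to one oxygen, a single bond to a hydroxyl oxygen, and C2 as its one carbon neighbour. The molecule is neutral and has no ring as drawn.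

In this step C2-C5 breaks and C6-O4 breaks. C6-C5 forms and C2-O4 forms. At the saddle point the reacting atoms C2, C5, C6 and O4 form a ring of four atoms.

What is new in the product `C[C:2](N)([OH:4])[C:6](C)(C)[C:5](=O)O` is these two bonds. C2 now bears the hydroxyl oxygen O4 beside its methyl and amino groups, and one carbon holds both the amino group and a hydroxyl group. C6 now bears the carboxyl carbon C5 beside its two methyl groups, and it has four carbon neighbours.

Both barriers count from the minimum at the reactant end of the path, at B3LYP-D3(BJ)/def2-SVP in the gas phase, with geometries and harmonic frequencies of that level; in this class one molecule passes through the saddle point. Vibrations keep half a quantum each even at absolute zero: the zero-point energy; its change on the way to the saddle point goes into the barrier. The electronic barrier of this step, 90.7 kcal/mol, becomes 86.0 kcal/mol with zero-point energy: the correction amounts to -4.7 kcal/mol. The class is counted over 92 steps: their median correction is -4.3 kcal/mol, and four in five of them fall between -5.2 kcal/mol and -3.1 kcal/mol; the step told here lies inside that range. Taking 4.3 kcal/mol off the electronic barrier of each of these steps gave the one with zero-point energy to within 1.2 kcal/mol in at least four cases in five: the margin to keep. Tried on this step: 90.7 kcal/mol with 4.3 kcal/mol taken off comes to 86.4 kcal/mol; the calculation gives 86.0 kcal/mol: 0.4 kcal/mol off, inside the margin.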